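`C/[C:6](c1c(F)c(F)c(F)c(F)c1F)=[S+:3]\[O-:5].C[C:8]#[C:9]Br>>C[C@@:6]1(c2c(F)c(F)c(F)c(F)c2F)[S:3][O:5][C:9](Br)=[C:8]1C`

`C/[C:6](C1OCCO1)=[S+:3]\[O-:5].C[C:8]#[C:9]Br>>C[C@:6]1(C2OCCO2)[S:3][O:5][C:9](Br)=[C:8]1C`

The pair shown is made of two reactions of a single class: from left to right as drawn, a 1,3-dipolar cycloaddition of a sulfine (a thiocarbonyl oxide) to an alkyne each time.

One group is swapped between these two drawings, and it is the group on C6. The pentafluorophenyl member carries a benzene ring with five fluorines there, joined through a ring carbon; the 1,3-dioxolan-2-yl member carries a five-membered ring with two oxygens, joined through the carbon between those oxygens.

On the left-hand side of each reaction stand two molecules. One is the sulfine: C6 bears a methyl group and the swapped group, and is double-bonded to a positively charged S3, which carries a negatively charged O5. The other is the alkyne, with a methyl group on C8 and a bromine on C9. On the right-hand side stands one neutral molecule, built around a five-membered ring of C6, S3, O5, C9 and C8.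

For both members, C6-C8 and O5-C9 form, and no bond from the left-hand side is gone outright. C6-S3 drops to a single bond. C8-C9 is a triple bond on the left and a double bond on the right.

The swapped group sits directly on C6 on both sides, an atom whose bonds change: on the left it is on the sulfine carbon, on the right on a ring atom bonded to S3 and C8. The fluorines of the one group and the two ring oxygens of the other stand further off.

In the solvent model no structure is relaxed again: reactants and products stand as optimised in the gas phase; neither the kind of energy nor the level changes: each number is an electronic reaction energy at B3LYP-D3(BJ)/def2-SVP; for both members the reaction energy is taken between the separate, relaxed molecules of the two sides, right-hand side less left-hand side; which member has the lower, that is the more negative, reaction energy is said only for differences above 1.0 kcal/mol.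

In the gas phase, -58.0 kcal/mol is computed as the reaction energy of the pentafluorophenyl member, -65.3 kcal/mol as that of the 1,3-dioxolan-2-yl member: the 1,3-dioxolan-2-yl member is lower in reaction energy by 7.3 kcal/mol.

In a conductor-like polarizable continuum model of toluene the pentafluorophenyl member shows a reaction energy of -56.3 kcal/mol, the 1,3-dioxolan-2-yl member one of -62.9 kcal/mol; the two differ by 6.6 kcal/mol, with the 1,3-dioxolan-2-yl member the lower.

Run the 1,3-dioxolan-2-yl member's reaction forwards and the pentafluorophenyl member's backwards, on paper: the energy of that exchange is the 1,3-dioxolan-2-yl member's reaction energy less the pentafluorophenyl member's.

The pentafluorophenyl member's reaction energy shifts by +1.7 kcal/mol between the gas phase and the conductor-like model of toluene; the 1,3-dioxolan-2-yl member's shifts by +2.4 kcal/mol; the difference reads -7.3 kcal/mol in the gas phase and -6.6 kcal/mol in the conductor-like model of toluene and so changes by 0.7 kcal/mol.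

Within the class (566 counted pairs from 461 reactions), the median shift of a reaction energy is 2.5 kcal/mol in size, the median change of a difference 0.3 kcal/mol; eight in ten differences change by 0.5 kcal/mol or less; a lower member is named in the gas phase in 435 pairs; in the conductor-like model of toluene that member stays lower in 422, gives way in none, and the call is too close in 13; this pair was itself counted.

In the case of one more pair from this class, carry the difference in the gas phase over unchanged; eight times out of ten the difference in the conductor-like model of toluene lies within 0.5 kcal/mol of that; in 422 of the 435 ranked pairs the lower member stays the same; the 0.3 kcal/mol of a difference compares with 2.5 kcal/mol for a reaction energy on its own: at least double; whether the continuum model is right in itself, these counts do not say.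

This pair's own difference changes by 0.7 kcal/mol between the two settings, outside the rule's 0.5 kcal/mol; in the gas phase as in the conductor-like model of toluene, the lower reaction energy belongs to the 1,3-dioxolan-2-yl member.

How often such an estimate holds was counted on some computed cases of the class; for further cases it may hold less often.

The def2-SVP basis is too small for the bonds of oxidised sulfur. On the same geometries the more reliable ωB97M-V/def2-TZVP gives gas-phase reaction energies of -49.4 kcal/mol for the pentafluorophenyl member and -54.9 kcal/mol for the 1,3-dioxolan-2-yl member.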